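Let us start with the drawing, `CCOC(=O)[C@H:5]([CH:3]=[CH2:8])[O:1][C:6](OC)=[CH2:9]`, and see which groups sit on the reacting atoms. C5 carries the ethyl ester group, a hydrogen, the vinyl group made of C3 and C8, and the oxygen O1. O1 in turn is joined to C6, and C6 bears a methoxy group and the methylene end C9. Count along the chain with me: C9, C6, O1, C5, C3, C8. Two double bonds, one at each end, with O1-C5 in the middle.

What does the product `CCOC(=O)/[CH:5]=[CH:3]/[CH2:8][CH2:9][C:6](OC)=[O:1]` ask of this chain? C9-C8 forms. O1-C5 breaks. C6-O1 rises to a double bond, and C6 ends up as the carbon of a methyl ester. C5-C3 rises to a double bond, next to the ethyl ester group. C9-C6 drops to a single bond, and C3-C8 drops to a single bond as well. At the saddle point the reacting atoms form a ring of six atoms, and the calculation finds it as a boat, with the carbonyl group of the ethyl ester s-cis to the forming C5-C3 double bond.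

Now you need an energy, and an energy needs a convention. Here it is: the level is B3LYP-D3(BJ)/def2-SVP in the gas phase and the energies are given in electronic energy, unless something else is named; a barrier is counted from the reactant at its lowest located minimum.

How high is the saddle point at the level that found the geometries? The optimised structures give a barrier of 17.7 kcal/mol in electronic energy above the reactant at its lowest located minimum at B3LYP-D3(BJ)/def2-SVP in the gas phase. And where does the product lie? The same structures yield a reaction energy in electronic energy between the separate, relaxed molecules of the two sides at B3LYP-D3(BJ)/def2-SVP in the gas phase that comes to -40.7 kcal/mol.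

What do the remaining levels, each applied to these optimised structures without a new optimisation, make of the barrier, and which way does each shift go?

Keep the name of the first level and change only the basis set. You then have a barrier of 16.5 kcal/mol in electronic energy above the reactant at its lowest located minimum at B3LYP-D3(BJ)/def2-TZVP//B3LYP-D3(BJ)/def2-SVP in the gas phase. As for the shift, in electronic energy in the gas phase, the change from B3LYP-D3(BJ)/def2-SVP to B3LYP-D3(BJ)/def2-TZVP//B3LYP-D3(BJ)/def2-SVP lowers the barrier, counted from the reactant at its lowest located minimum, by 1.3 kcal/mol. For the two sides you get a reaction energy in electronic energy between the separate, relaxed molecules of the two sides at B3LYP-D3(BJ)/def2-TZVP//B3LYP-D3(BJ)/def2-SVP in the gas phase that comes to -41.4 kcal/mol.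

Next on our list is a level with another name. Here you find a barrier of 23.4 kcal/mol in electronic energy above the reactant at its lowest located minimum at ωB97X-D/def2-TZVP//B3LYP-D3(BJ)/def2-SVP in the gas phase. Against the geometry's own level, in electronic energy in the gas phase, the change from B3LYP-D3(BJ)/def2-SVP to ωB97X-D/def2-TZVP//B3LYP-D3(BJ)/def2-SVP raises the barrier, counted from the reactant at its lowest located minimum, by 5.7 kcal/mol. Beside it stands a reaction energy in electronic energy between the separate, relaxed molecules of the two sides at ωB97X-D/def2-TZVP//B3LYP-D3(BJ)/def2-SVP in the gas phase that comes to -43.0 kcal/mol.

One level remains. What does it say? It returns a barrier of 24.7 kcal/mol in electronic energy above the reactant at its lowest located minimum at ωB97M-V/def2-TZVP//B3LYP-D3(BJ)/def2-SVP in the gas phase. It also comes with a reaction energy in electronic energy between the separate, relaxed molecules of the two sides at ωB97M-V/def2-TZVP//B3LYP-D3(BJ)/def2-SVP in the gas phase that comes to -40.5 kcal/mol. And the shift: in electronic energy in the gas phase, the change from B3LYP-D3(BJ)/def2-SVP to ωB97M-V/def2-TZVP//B3LYP-D3(BJ)/def2-SVP raises the barrier, counted from the reactant at its lowest located minimum, by 6.9 kcal/mol.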